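Reacting atoms first, straight off the drawing of `[CH2:2]=[CH:5][CH:7]=[CH2:6].C1CC[C:9](=[S:1])CC1>>C1CC[C:9]2(CC1)[CH2:2][CH:5]=[CH:7][CH2:6][S:1]2`: C2 and C6 are the two methylene ends of the diene `[CH2:2]=[CH:5][CH:7]=[CH2:6]`, and C5 and C7, next to them, each carry one hydrogen and are joined to each other. The step drawn here, read from left to right, is a hetero-Diels-Alder reaction of a diene with a thiocarbonyl compound. The thiocarbonyl compound `[S:1]=[C:9]1CCCCC1` is a cyclohexane ring with a sulfur atom double-bonded to one ring carbon. That carbon is C9 and the sulfur is S1. C9 bears no hydrogen, and two ring methylene groups stand beside it. S1 has C9 as its one neighbour. The product `[CH:7]1=[CH:5][CH2:2][C:9]2(CCCCC2)[S:1][CH2:6]1` has two six-membered rings that share one carbon atom. The shared atom is C9. Two bonds form: C2-C9 joins one diene end to the thiocarbonyl carbon, and C6-S1 joins the other diene end to the sulfur. On the product side, C9 has four single bonds, to C2, to S1 and to its two ring methylene groups. S1 stands between C9 and C6. C2-C5 drops to a single bond, C7-C6 drops to a single bond, and C9-S1 drops to a single bond. C5-C7 rises to a double bond, the one double bond in the product. Electronic energies in the gas phase are used throughout; reaction energies are differences between the separate, relaxed molecules of the two sides; one set of geometries, optimised at B3LYP-D3(BJ)/def2-SVP, serves both levels. This step's reaction energy is -38.8 kcal/mol at M06-2X/def2-TZVP and -40.3 kcal/mol at ωB97M-V/def2-TZVP; that is a shift of -1.5 kcal/mol. For this class (160 counted steps), the same change of level shifts the reaction energy by -2.8 kcal/mol in the median, by -4.3 kcal/mol to -1.4 kcal/mol in eight of ten; this step is among those counted and lies inside that span. Given a further step of the class, take 2.8 kcal/mol off its reaction energy at M06-2X/def2-TZVP to estimate the one at ωB97M-V/def2-TZVP, usually to within 1.5 kcal/mol, as far as that span reaches from the median; that margin is on the change of level alone; 1.5 kcal/mol of margin on a median of 2.8 kcal/mol is more than half: what carries to a further step is the direction of the shift more than its size. Worked on this step, -38.8 kcal/mol less 2.8 kcal/mol makes -41.6 kcal/mol, against -40.3 kcal/mol at ωB97M-V/def2-TZVP, 1.3 kcal/mol away, inside the margin; taken over unchanged, the value at M06-2X/def2-TZVP would lie 1.5 kcal/mol from the one at ωB97M-V/def2-TZVP.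

How often such an estimate holds was counted on some computed cases of the class; for further cases it may hold less often.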